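In `CC(C)(C)[B:3](C)[CH2:4][C:2]#[N:8]>>CC(C)(C)[B:3](C)[N:8]=[C:2]=[CH2:4]` there is one bond to make, B3-N8, and one bond to break, B3-C4. Reading across, boron keeps its tert-butyl and methyl groups and swaps its third partner. On the left that partner is the methylene carbon C4, which carries the cyano group; on the right it is the cyano nitrogen N8. The carbon and nitrogen chain has to be rewritten as well. C4-C2 rises to a double bond. C2-N8 is drawn triple on the left and double on the right, and C2 ends up as the middle atom of a chain with two double bonds. The step drawn here, read from left to right, is a 1,3 shift of boron from carbon to nitrogen in alpha-boryl nitriles.

Anyone planning work with this compound has practical questions. How high is the climb for boron to get from C4 to N8? Does the product end up under the reactant? And when the energies of the same structures are worked out at another level of theory, how far does each number differ?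

The saddle point and the minima on both sides were optimised at B3LYP-D3(BJ)/def2-SVP, and every other level here is a single point on those structures. Unless something else is named, barriers are counted from the reactant at its lowest located minimum and given in electronic energy, in the gas phase, at B3LYP-D3(BJ)/def2-SVP. For the passage of boron the calculation gives a barrier of 26.6 kcal/mol in electronic energy above the reactant at its lowest located minimum at B3LYP-D3(BJ)/def2-SVP in the gas phase. The step ends with a -6.9 kcal/mol reaction energy in electronic energy between the reactant and the product, each at its lowest located minimum at B3LYP-D3(BJ)/def2-SVP in the gas phase.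

Now the same two questions for B3LYP/6-31G(d): how high, and where does the product land? On the same geometries the climb here is a barrier of 28.5 kcal/mol in electronic energy above the reactant at its lowest located minimum at B3LYP/6-31G(d)//B3LYP-D3(BJ)/def2-SVP in the gas phase. For the two ends it has a -4.9 kcal/mol reaction energy in electronic energy between the reactant and the product, each at its lowest located minimum at B3LYP/6-31G(d)//B3LYP-D3(BJ)/def2-SVP in the gas phase. From B3LYP-D3(BJ)/def2-SVP to B3LYP/6-31G(d)//B3LYP-D3(BJ)/def2-SVP the barrier, counted from the reactant at its lowest located minimum, rises by 1.9 kcal/mol; both barriers are in electronic energy in the gas phase.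

Next on the list is PBE0-D3(BJ)/def2-SVP, which shares its basis set with the level of the geometry. Here the climb comes out as a barrier of 23.9 kcal/mol in electronic energy above the reactant at its lowest located minimum at PBE0-D3(BJ)/def2-SVP//B3LYP-D3(BJ)/def2-SVP in the gas phase. The two ends stand at a -6.0 kcal/mol reaction energy in electronic energy between the reactant and the product, each at its lowest located minimum at PBE0-D3(BJ)/def2-SVP//B3LYP-D3(BJ)/def2-SVP in the gas phase. From B3LYP-D3(BJ)/def2-SVP to PBE0-D3(BJ)/def2-SVP//B3LYP-D3(BJ)/def2-SVP the barrier, counted from the reactant at its lowest located minimum, falls by 2.7 kcal/mol; both barriers are in electronic energy in the gas phase.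

The remaining name is M06-2X/def2-TZVP. The climb there is a barrier of 25.3 kcal/mol in electronic energy above the reactant at its lowest located minimum at M06-2X/def2-TZVP//B3LYP-D3(BJ)/def2-SVP in the gas phase. The ends of the step come with a -1.8 kcal/mol reaction energy in electronic energy between the reactant and the product, each at its lowest located minimum at M06-2X/def2-TZVP//B3LYP-D3(BJ)/def2-SVP in the gas phase. From B3LYP-D3(BJ)/def2-SVP to M06-2X/def2-TZVP//B3LYP-D3(BJ)/def2-SVP the barrier, counted from the reactant at its lowest located minimum, falls by 1.3 kcal/mol; both barriers are in electronic energy in the gas phase.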